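`O=c1o[cH:7][cH:9][c:6](-c2ccccc2)[cH:5]1.OC[C:2]#[CH:1]>>O=C1O[C@H:7]2[CH:9]=[C:6](c3ccccc3)[C@@H:5]1[CH:1]=[C:2]2CO`

`O=c1o[cH:7][cH:9][c:6](-c2ccccc2)[cH:5]1.[CH:1]#[CH:2]>>O=C1O[C@@H:7]2[CH:9]=[C:6](c3ccccc3)[C@H:5]1[CH:1]=[CH:2]2`

The two reactions drawn here belong to one class: read from left to right, each is a Diels-Alder reaction of a 2-pyrone with an alkyne.

The single change between the two structures lies on the alkyne: the hydroxymethyl member carries a hydroxymethyl group on C2, where the hydrogen member carries a hydrogen atom. The alkyne of the hydroxymethyl member is propargyl alcohol, and that of the hydrogen member is acetylene; C1 bears a hydrogen atom in both. The pyrone is the same in both members: a six-membered ring of one oxygen and five carbons, in which the carbonyl carbon is bonded to the ring oxygen and to C5, C7 is bonded to the ring oxygen, and C6 bears a phenyl group. C5, C6, C9 and C7 make up the diene, drawn with double bonds between C5 and C6 and between C9 and C7. In each reaction two bonds form, C5-C1 and C7-C2, and no bond breaks. C6-C9 rises to a double bond, C5-C6 and C9-C7 each drop to a single bond, and the triple bond C1-C2 becomes a double bond. The changed group sits directly on C2, an atom that gains a bond in C7-C2. Each product is a bicyclic lactone with C5 and C7 as bridgeheads, linked by three two-atom bridges: C6 and C9, with the phenyl group on C6; C1 and C2; and the carbonyl carbon with the ring oxygen.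

All barriers here are electronic energies from one level, B3LYP-D3(BJ)/def2-SVP; one set of geometries, from the gas phase, serves both media; a barrier means, for both members, the height above the separated molecules; gaps of 1.0 kcal/mol or less are left uncalled. In the gas phase one finds a barrier of 16.0 kcal/mol for the hydroxymethyl member and of 18.9 kcal/mol for the hydrogen member: the hydroxymethyl member has the lower barrier, by 2.9 kcal/mol. The barriers in a conductor-like polarizable continuum model of acetonitrile are 18.1 kcal/mol for the hydroxymethyl member and 19.8 kcal/mol for the hydrogen member: the two lie 1.7 kcal/mol apart, and the hydroxymethyl member has the lower barrier. Going from the gas phase to the conductor-like model of acetonitrile, the barrier of the hydroxymethyl member moves by +2.1 kcal/mol, that of the hydrogen member by +0.9 kcal/mol; taken as the hydrogen member's barrier less the hydroxymethyl member's, the gap is +2.9 kcal/mol in the gas phase and +1.7 kcal/mol in the conductor-like model of acetonitrile, a move of 1.2 kcal/mol. Among 533 counted pairs that 315 reactions of the class form, 1.2 kcal/mol is the median size of a barrier's move and 0.5 kcal/mol that of a gap's; eight of ten gaps move by 0.9 kcal/mol or less; of the 344 pairs whose gap is called in the gas phase, the order in the conductor-like model of acetonitrile is the same in 308, the reverse in none and too close to call in 36; the count takes in this pair too. Turning to a further pair of the class, what the gap is in the gas phase serves as the estimate in the conductor-like model of acetonitrile, and eight of ten stay within 0.9 kcal/mol of that; a single barrier is another matter: its median move, 1.2 kcal/mol, is at least twice the gap's, 0.5 kcal/mol; what is counted is what the change of medium does to a pair's gap, not the error of the continuum model. For this pair the gap's move is 1.2 kcal/mol: beyond the 0.9 kcal/mol that covers eight cases of ten; the pair's order holds: the hydroxymethyl member has the lower barrier in the gas phase and in the conductor-like model of acetonitrile.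

How often such an estimate holds was counted on some computed cases of the class; for further cases it may hold less often.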